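`Fc1ccc([C@H:9]2[CH:8]=[CH:7][S:5]2)cc1>>Fc1ccc(/[CH:9]=[CH:8]/[CH:7]=[S:5])cc1`

`CC(C)O[C@H:9]1[CH:8]=[CH:7][S:5]1>>CC(C)O/[CH:9]=[CH:8]/[CH:7]=[S:5]`

Read from left to right, both reactions drawn here are of one class: each is a four-electron ring opening of a 2H-thiete.

A single group separates the two reactants: the substituent on C9, a 4-fluorophenyl ring in the 4-fluorophenyl member and an isopropoxy group in the isopropoxy member. Each reactant is a four-membered ring of one sulfur atom and three carbon atoms, with one carbon-carbon double bond in the ring. Within that ring, S5 is bonded to C7 and C9, C7 is doubly bonded to C8, and C8 is bonded to C9, which also carries one hydrogen and is the stereocentre as drawn. The bond changes are alike in both members. S5-C9 breaks, and the ring opens. S5-C7 rises to a double bond, C8-C9 rises to a double bond, and C7-C8 drops to a single bond. The varied group stands directly on C9, one of the two atoms of the breaking bond. In the 4-fluorophenyl member, C9 is bonded to a carbon of the benzene ring, with fluorine at the para position. In the isopropoxy member, C9 is bonded to an oxygen atom that carries the isopropyl group. Each product is an open chain ending in a thioaldehyde group, C7 and S5, with the C8-C9 double bond drawn trans and the varied group still on C9.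

Electronic energy and the gas phase hold for every barrier here; either member's barrier starts from the reactant at its lowest located minimum; two barriers that lie 1.0 kcal/mol or less apart count as too close to call; no structure is optimised anew for either level: the geometries are those of B3LYP-D3(BJ)/def2-SVP.

The 4-fluorophenyl member comes to a barrier of 14.0 kcal/mol at B3LYP-D3(BJ)/def2-SVP, the isopropoxy member to one of 6.6 kcal/mol; the isopropoxy member's is the lower by 7.4 kcal/mol.

At B3LYP-D3(BJ)/def2-TZVP, the 4-fluorophenyl member has a barrier of 13.7 kcal/mol and the isopropoxy member one of 6.8 kcal/mol; between the two lies a gap of 6.9 kcal/mol, the isopropoxy member being the lower.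

The 4-fluorophenyl member's barrier moves by -0.3 kcal/mol from B3LYP-D3(BJ)/def2-SVP to B3LYP-D3(BJ)/def2-TZVP, the isopropoxy member's by +0.2 kcal/mol; the gap between the two, counted as the isopropoxy member's barrier less the 4-fluorophenyl member's, changes from -7.4 kcal/mol to -6.9 kcal/mol, by 0.5 kcal/mol.

With 54 pairs of 45 reactions of this class counted, the sizes of the moves have these medians: 0.3 kcal/mol for a barrier, 0.3 kcal/mol for a gap; for eight of ten gaps the move is 0.6 kcal/mol or less; where the gap is called at B3LYP-D3(BJ)/def2-SVP, in 37 pairs, the order holds at B3LYP-D3(BJ)/def2-TZVP in 34, turns in none and is too close to call in 3; this pair is among those counted.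

If a further pair of this class is in question, carry the gap over from B3LYP-D3(BJ)/def2-SVP to B3LYP-D3(BJ)/def2-TZVP unchanged and allow 0.6 kcal/mol, which covers eight cases of ten; a barrier by itself moves by 0.3 kcal/mol in the median, no further than a gap (0.3 kcal/mol); how true either level is lies outside these numbers.

With 0.5 kcal/mol, the move of this pair's gap lies within the 0.6 kcal/mol that eight of ten keep; and the order stands: the lower barrier is the isopropoxy member's at B3LYP-D3(BJ)/def2-SVP and at B3LYP-D3(BJ)/def2-TZVP.

How often such an estimate holds was counted on some computed cases of the class; for further cases it may hold less often.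

On the same geometries the more reliable ωB97M-V/def2-TZVP gives barriers of 21.6 kcal/mol for the 4-fluorophenyl member and 11.9 kcal/mol for the isopropoxy member.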